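Let us start with what the forecaster has in front of it, and what it lacks. It has the drawn ether `C/[CH:9]=[CH:1]\[CH2:4][O:2]/[CH:7]=[CH:5]/C1CCC1`, the drawn aldehyde `C[C@H:9]([CH:1]=[CH2:4])[C@@H:5](C1CCC1)[CH:7]=[O:2]`, and the list of bonds that change. It has no geometry and no energy from any calculation. We can read the same drawing ourselves. C5-C9 forms. O2-C4 breaks. C7-O2 rises to a double bond, and so does C4-C1. C5-C7 drops to a single bond, and C1-C9 drops to a single bond as well. C9 carries a methyl group and C5 carries a cyclobutyl group, so the new bond joins two carbons that each bear an alkyl group.

From there the forecaster reasoned toward a barrier. It thought that joining two substituted carbons would make the six-membered array harder to reach than in the unsubstituted parent ether. It reasoned that the alkyl groups would stabilise whatever radical or cationic character develops at the termini, and that this would pay back part of the cost. It expected the cis double bond to put the methyl group pseudoaxial in a chair and to add some further cost, so the barrier should land a bit above that of the parent. For the geometry, the forecaster pictured a carbon-oxygen bond already stretched while the carbon-carbon bond would still be long. It thought that the two substituted termini would lengthen that forming bond further. With the breaking bond partway gone and the carbonyl group only partly developed, the forecaster concluded that the transition state would lie in the middle of the path.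

Now we turn to the optimised saddle point, where the reacting atoms form a ring of six in a chair. For the forming bond we find a C5-C9 distance of 2.41 Å at the transition state. The forecast of 2.25 Å for C5-C9 came out 0.16 Å too short. On the other side of the ring the structure has an O2-C4 distance of 1.97 Å, and on this length the forecast of 1.95 Å for O2-C4 came out 0.02 Å too short, which counts as a hit.

How far along is each bond? A word on definitions before we answer: the bond orders are of Wiberg's kind, in the IAO basis and the charges are IAO charges, at B3LYP-D3(BJ)/def2-SVP. In those terms O2-C4 stands at 57% of its change in bond order at the transition state, while C5-C9 stands at 28% of its change in bond order. Across both of them, on average the two forming and breaking bonds stand at 43% of their change in bond order. As to where the saddle point lies on the path, the blind forecast that the transition state would be central holds: the transition state is central.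

What remains is the height of the climb, and we fix our convention once: unless something else is named, an energy here is a free energy (harmonic, 1 M) at PBE0-D3(BJ)/def2-TZVP on geometries from B3LYP-D3(BJ)/def2-SVP in the gas phase, and a barrier is counted from the minimum at the reactant end of the path. The functionals spread out over the same structures: keeping the structures of the saddle point and of the minima on both sides as B3LYP-D3(BJ)/def2-SVP gave them, the barrier in free energy (harmonic, 1 M) above the minimum at the reactant end of the path in the gas phase is 26.7 kcal/mol at B3LYP-D3(BJ)/def2-SVP, 25.6 kcal/mol at B3LYP-D3(BJ)/def2-TZVP, 32.7 kcal/mol at M06-2X/6-31G(d), 32.9 kcal/mol at M06-2X/def2-TZVP and 28.9 kcal/mol at PBE0-D3(BJ)/def2-TZVP. For the height itself, the blind forecast of 31.5 kcal/mol for the barrier in free energy (harmonic, 1 M) above the minimum at the reactant end of the path at PBE0-D3(BJ)/def2-TZVP//B3LYP-D3(BJ)/def2-SVP in the gas phase came out 2.6 kcal/mol too high.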